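Student: How high is the barrier for this addition to the alkene, and how far does that number differ from one level of theory to another?

Tutor: Start with what is drawn: `[CH:7]#[N+:9][CH2-:5].CCC(=O)/[CH:6]=[CH:8]\C>>CCC(=O)[C@H:6]1[CH:7]=[N:9][CH2:5][C@H:8]1C`. In the smaller molecule, C7 carries one hydrogen and a triple bond to N9, which bears the formal positive charge, and the methylene end C5 bears the formal negative charge. In the alkene, C6 carries the propanoyl group, whose carbonyl carbon is bonded directly to C6, and C8 carries a methyl group.

The step drawn here, read from left to right, is a 1,3-dipolar cycloaddition of a nitrile ylide to an alkene.

Two bonds form, C7-C6 and C5-C8, while C6-C8 drops to a single bond and C7-N9 drops to a double bond. The product holds a five-membered ring made of C5, C6, C7, C8 and N9.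

The saddle point and the minima on both sides were optimised at B3LYP-D3(BJ)/def2-SVP, and each other level here is a single point on those geometries. In the transition state, the propanoyl carbonyl group is s-cis to the reacting C6-C8 double bond. Two questions are open. How high does the saddle point stand at each level? And how far apart are those numbers?

For the energies, here the level is B3LYP-D3(BJ)/def2-SVP in the gas phase, energies are told in electronic energy and a barrier is measured from the separated molecules, save where something else is named. The optimised structures give a barrier of 2.7 kcal/mol in electronic energy above the separated molecules at B3LYP-D3(BJ)/def2-SVP in the gas phase. The first single point gives a barrier of 8.3 kcal/mol in electronic energy above the separated molecules at B3LYP/6-31G(d)//B3LYP-D3(BJ)/def2-SVP in the gas phase. The second comes out with a barrier of 5.2 kcal/mol in electronic energy above the separated molecules at ωB97X-D/6-311+G(d,p)//B3LYP-D3(BJ)/def2-SVP in the gas phase.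

Now the two ends of the path. The optimised minima yield a reaction energy that comes to -65.9 kcal/mol in electronic energy between the separate, relaxed molecules of the two sides at B3LYP-D3(BJ)/def2-SVP in the gas phase. The first single point gives a reaction energy that comes to -62.0 kcal/mol in electronic energy between the separate, relaxed molecules of the two sides at B3LYP/6-31G(d)//B3LYP-D3(BJ)/def2-SVP in the gas phase. The second comes out with a reaction energy that comes to -73.8 kcal/mol in electronic energy between the separate, relaxed molecules of the two sides at ωB97X-D/6-311+G(d,p)//B3LYP-D3(BJ)/def2-SVP in the gas phase.

Back to the saddle point, for the shifts in the barrier, taken in the same order.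

Set against B3LYP-D3(BJ)/def2-SVP, B3LYP/6-31G(d)//B3LYP-D3(BJ)/def2-SVP raises the barrier, counted from the separated molecules, by 5.6 kcal/mol; both barriers are in electronic energy in the gas phase.

Set against B3LYP-D3(BJ)/def2-SVP, ωB97X-D/6-311+G(d,p)//B3LYP-D3(BJ)/def2-SVP raises the barrier, counted from the separated molecules, by 2.5 kcal/mol; both barriers are in electronic energy in the gas phase.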